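The forecaster could see the drawn structures, the list of bonds that change, and the kind of energy that was asked for; it could see no number from any calculation. The starting compound is `C[CH2:2][C:6]([NH2:8])(O)O`, a carbon C6 that carries two hydroxyl groups, an amino group and an ethyl group. The products are `N=C(O)O` and `CC`. Written with labels, the step is `C[CH2:2][C:6](O)(O)[NH2:8]>>O[C:6](O)=[NH:8].C[CH3:2]`. To get from one side to the other, C6-C2 breaks and N8-H8 breaks, while C2-H8 forms. C6-N8 rises to a double bond. The four atoms C2, C6, N8 and H8 have to come round into one small ring for the hydrogen to reach its new carbon.

The forecaster reasoned that one transition state would have to carry both the loss of the ethyl group and the hydrogen transfer. It reasoned that C2 would take on carbanion character and that C6 would become cation-like. The forecaster thought the two hydroxyl groups on C6 could feed electron density into that carbon, which should make the departure of the ethyl group cheaper than from a plain alkylamine. Against this, it argued that the ethyl carbon would be a poor place to put negative charge and a poor acceptor for the hydrogen. The forecaster judged that a ring of four atoms would give poor overlap and that the bond from nitrogen to hydrogen would be costly to break. Weighing the two sides, it expected a barrier above that of an ordinary dehydration but below that of an alkane loss with no help at all. For the geometry, the forecaster pictured a carbon-carbon bond stretched a good way. The bond from nitrogen to hydrogen should be lengthened but still partly in place, since the forecaster thought the hydrogen would trail the carbon-carbon cleavage. With the heavy atoms moved on and the hydrogen partway across, the forecaster concluded that the transition state would be central.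

Now the geometry of the optimised structures. The carbon-carbon bond starts with C6-C2 measuring 1.54 Å at the reactant end of the path, and the saddle point has C6-C2 measuring 2.37 Å at the transition state. On that distance, the forecast of 2.15 Å for C6-C2 came out 0.22 Å too short. The hydrogen's old bond begins with N8-H8 measuring 1.02 Å at the reactant end of the path and is found with N8-H8 measuring 1.23 Å at the transition state. The forecast of 1.30 Å for N8-H8 came out 0.07 Å too long, which counts as a hit. The new bond to carbon shows C2-H8 measuring 1.60 Å, against C2-H8 measuring 1.10 Å at the product end of the path. The vibration that carries the molecule over the top has a single imaginary frequency of 2262i cm-1.

How far has each bond come at that point? A word on the measure: the bond orders are of Wiberg's kind, in the IAO basis and the charges are IAO charges, at B3LYP-D3(BJ)/def2-SVP. By that count, C6-C2 has made 78% of its change in bond order at the transition state, and N8-H8 has made 49% of its change in bond order. For the new bond, C2-H8 has made 28% of its change in bond order. Over the whole set, on average the three forming and breaking bonds stand at 52% of their change in bond order. As to where the saddle point lies along the way, the blind forecast that the transition state would be central holds: the saddle point is central.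

That leaves the height of the climb. For the energies, what follows is electronic energy at ωB97M-V/def2-TZVP on geometries from B3LYP-D3(BJ)/def2-SVP in the gas phase wherever nothing else is named, with each barrier counted from the minimum at the reactant end of the path. The products come out with an 8.6 kcal/mol reaction energy in electronic energy between the minima at the two ends of the path at ωB97M-V/def2-TZVP//B3LYP-D3(BJ)/def2-SVP in the gas phase. Getting over the four-membered ring costs a 93.9 kcal/mol barrier in electronic energy above the minimum at the reactant end of the path at ωB97M-V/def2-TZVP//B3LYP-D3(BJ)/def2-SVP in the gas phase. Here the blind forecast of 62.0 kcal/mol for the barrier in electronic energy above the minimum at the reactant end of the path at ωB97M-V/def2-TZVP//B3LYP-D3(BJ)/def2-SVP in the gas phase came out 31.9 kcal/mol too low.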